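`COc1ccccc1[S@@+:1]([CH2-:8])[CH2:6][CH3:9]>>COc1ccccc1[S:1][CH3:8].[CH2:6]=[CH2:9]`

`c1c[c:3]([S@@+:1]([CH2-:8])[CH2:6][CH3:9])ccn1>>c1c[c:3]([S:1][CH3:8])ccn1.[CH2:6]=[CH2:9]`

Each of the two reactions drawn here, read from left to right, is an alpha',beta elimination of a free sulfonium ylide over five centres, the ylide carbon taking the beta hydrogen, giving an alkene and a sulfide.

One thing differs between the two structures: the aryl group on S1. The 2-methoxyphenyl member has a benzene ring bound to S1, with a methoxy group on the ring carbon next to the one that carries sulfur. The 4-pyridyl member has a pyridine ring bound to S1 through the ring carbon opposite the ring nitrogen. In both, the group sits directly on S1, an atom that loses a bond here; the methoxy oxygen and the pyridine nitrogen stand further out in the group, away from the reacting atoms. The rest is shared. Each reactant is overall neutral, with a formal plus on S1 and a formal minus on C8, the methylene end. S1 also holds an ethyl group: C6 is the carbon on sulfur, C9 the methyl end, and H9 one of the hydrogens on C9. The bond changes are the same in both members: H9-C8 forms, H9-C9 breaks, C6-S1 breaks, and C9-C6 rises to a double bond. The products are ethene, from C6 and C9, and an aryl methyl sulfide, in which C8 is now a methyl group on S1 and the aryl group stays in place.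

The energies at both levels rest on the geometries optimised at B3LYP-D3(BJ)/def2-SVP; both members' barriers are counted from the reactant at its lowest located minimum; which barrier is the lower is said only for gaps over 1.0 kcal/mol; all barriers here are electronic energies in the gas phase.

At B3LYP-D3(BJ)/def2-SVP the calculation gives 12.5 kcal/mol for the 2-methoxyphenyl member and 11.2 kcal/mol for the 4-pyridyl member; between the two lies a gap of 1.3 kcal/mol, the 4-pyridyl member being the lower.

At ωB97M-V/def2-TZVP one finds a barrier of 21.5 kcal/mol for the 2-methoxyphenyl member and of 20.6 kcal/mol for the 4-pyridyl member; at 0.9 kcal/mol apart the two are too close to call.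

From B3LYP-D3(BJ)/def2-SVP to ωB97M-V/def2-TZVP the 2-methoxyphenyl member's barrier moves by +9.0 kcal/mol and the 4-pyridyl member's by +9.4 kcal/mol; with its sign, as the 4-pyridyl member's barrier less the 2-methoxyphenyl member's, the gap reads -1.3 kcal/mol and then -0.9 kcal/mol: a move of 0.4 kcal/mol.

For the 51 pairs counted in this class, which 49 reactions make up, the median size of a barrier's move is 9.3 kcal/mol, that of a gap's move 0.5 kcal/mol; 1.1 kcal/mol or less is the move of eight gaps in ten; of the 17 pairs whose gap is called at B3LYP-D3(BJ)/def2-SVP, the order at ωB97M-V/def2-TZVP is the same in 13, the reverse in none and too close to call in 4; this pair is one of those counted.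

If a further pair of this class is in question, take the gap at B3LYP-D3(BJ)/def2-SVP as the estimate of the gap at ωB97M-V/def2-TZVP, usually to within 1.1 kcal/mol; a single barrier is another matter: its median move, 9.3 kcal/mol, is at least twice the gap's, 0.5 kcal/mol; none of these numbers says how accurate either level is.

Worked on this pair: a move of 0.4 kcal/mol, within the allowance of 1.1 kcal/mol; and the order that is called at B3LYP-D3(BJ)/def2-SVP cannot be called at ωB97M-V/def2-TZVP.

How often such an estimate holds was counted on some computed cases of the class; for further cases it may hold less often.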